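`N[C:3](=O)[N:5](O)N[CH:8]=[O:9]`

Notes to self, for when I come back to this step. The ring in which the bonds change has four atoms at the saddle point: C3, N5, C8 and O9. In the reactant `N[C:3](=O)[N:5](O)N[CH:8]=[O:9]` the nitrogen N5 carries a hydroxyl group and is bonded to the carbamoyl carbon C3; on its other side sits an unlabelled nitrogen with one hydrogen, and that nitrogen holds the formyl carbon C8 with its carbonyl oxygen O9.

Reading across to the product `N[C:3](=O)[O:9][CH:8]1N[N:5]1O`: N5-C3 breaks, so the carbamoyl group leaves N5. It is picked up by the formyl oxygen, where C3-O9 forms. N5-C8 forms as well. C8 and N5 were already both joined to the unlabelled nitrogen, so the product contains a three-membered ring of one carbon and two nitrogens. C8-O9 drops to a single bond, and O9 ends up as the link between that small ring and the carbamoyl carbon. Net effect as drawn: the carbamoyl group moves from nitrogen to oxygen while a new ring closes in the same step.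

All stationary points here, the saddle point and the minima on both sides, were optimised at B3LYP-D3(BJ)/def2-SVP. The other levels are single points on those structures.

Questions I want answered. How high is the barrier for this four-atom exchange? What does each of the other levels make of it? How far apart do the reaction energies lie? What does the dispersion term contribute?

Convention before any energy: barriers are counted from the minimum at the reactant end of the path; unless something else is named they are given in electronic energy, in the gas phase, at B3LYP-D3(BJ)/def2-SVP.

Barriers, with the geometry's own level to begin with: the barrier in electronic energy above the minimum at the reactant end of the path in the gas phase, always with the saddle point and the minima on both sides as optimised at B3LYP-D3(BJ)/def2-SVP, comes to 74.0 kcal/mol at B3LYP-D3(BJ)/def2-SVP, 74.7 kcal/mol at B3LYP/def2-SVP and 70.7 kcal/mol at ωB97M-V/def2-TZVP.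

Reaction energies next, same order of levels. The geometry's own level has a reaction energy in electronic energy between the minima at the two ends of the path at B3LYP-D3(BJ)/def2-SVP in the gas phase that comes to 31.1 kcal/mol. Leaving the dispersion term out, the computed value is a reaction energy in electronic energy between the minima at the two ends of the path at B3LYP/def2-SVP//B3LYP-D3(BJ)/def2-SVP in the gas phase that comes to 30.4 kcal/mol. The third level yields a reaction energy in electronic energy between the minima at the two ends of the path at ωB97M-V/def2-TZVP//B3LYP-D3(BJ)/def2-SVP in the gas phase that comes to 26.1 kcal/mol.

Now the shifts against the geometry's own level. On the dispersion term: at B3LYP-D3(BJ)/def2-SVP, in electronic energy, the D3(BJ) dispersion term moves the barrier, counted from the minimum at the reactant end of the path, by 0.8 kcal/mol, which counts as about the same. For the remaining level, going from B3LYP-D3(BJ)/def2-SVP to ωB97M-V/def2-TZVP//B3LYP-D3(BJ)/def2-SVP, in electronic energy in the gas phase, lowers the barrier, counted from the minimum at the reactant end of the path, by 3.3 kcal/mol.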